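In `C[C@@H:4]1[S:5][CH:3]=[C:7]1C(=O)C(F)(F)F>>C/[CH:4]=[C:7](\C(=O)C(F)(F)F)[CH:3]=[S:5]` S5-C4 breaks, S5-C3 rises to a double bond, C7-C4 rises to a double bond, and C3-C7 drops to a single bond. The step drawn here, read from left to right, is a four-electron ring opening of a 2H-thiete. The reactant is a four-membered ring of one sulfur and three carbons with one double bond in it, and the product has no ring. The product is an open-chain thioaldehyde, with S5, C3, C7 and C4 in a row, joined double, single, double. S5 links C3 and C4 in the reactant and ends up terminal, bound to C3 alone. C3 carries one hydrogen and is the thioaldehyde carbon of the product. C4 carries a methyl group and one hydrogen and is drawn as a stereocentre in the reactant; in the product it is an alkene carbon with no stereo mark of its own. C7 has no hydrogen and bears the trifluoroacetyl group, a ketone carbonyl with a trifluoromethyl group on it. The C7-C4 double bond is drawn with the methyl group and the trifluoroacetyl group on the same side, and with C3 opposite the methyl group. Reaction energies are differences between the reactant and the product, each at its lowest located minimum; the energies are electronic, in the gas phase; the two levels differ in how the energy is computed, not in the structures: the geometries are those of B3LYP-D3(BJ)/def2-SVP. From M06-2X/def2-TZVP to ωB97M-V/def2-TZVP this step's reaction energy goes from 5.9 kcal/mol to 6.3 kcal/mol: a shift of +0.4 kcal/mol. Among the 106 steps counted for this class, the shift has its median at +1.4 kcal/mol; +0.6 kcal/mol to +2.1 kcal/mol holds eight of ten; this step is among those counted and lies under that span. On a further step of the class, the reaction energy at ωB97M-V/def2-TZVP is estimated as the one at M06-2X/def2-TZVP plus 1.4 kcal/mol, usually to within 0.8 kcal/mol, that span's farthest reach from its median; it is the shift's spread that the margin measures: how near either level comes to the true value is another matter; the margin, 0.8 kcal/mol, is more than half of the median's 1.4 kcal/mol: the rule tells which way the reaction energy shifts rather than by how much. Applied to this step, the rule turns 5.9 kcal/mol into 7.3 kcal/mol (plus 1.4 kcal/mol), where ωB97M-V/def2-TZVP gives 6.3 kcal/mol, 1.0 kcal/mol away, outside the margin; if the 1.4 kcal/mol is left out, the gap comes to 0.4 kcal/mol, which is less: this step fares better without the rule.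

How often such an estimate holds was counted on some computed cases of the class; for further cases it may hold less often.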